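Here is the step, read from left to right: `N#CC[C:5]1=[CH:6][C@@H:8](c2ccccc2)[N:2]=[N:7][CH2:9]1>>N#CC[C:5](/[CH:6]=[CH:8]/c1ccccc1)=[CH2:9].[N:2]#[N:7]`. What sits on the reacting atoms? You find a phenyl group and one hydrogen on C8, one hydrogen on C6, a cyanomethyl group on C5, and two hydrogens on C9. As drawn, from left to right, this step is a retro-Diels-Alder loss of dinitrogen from a 3,6-dihydropyridazine to a diene.

Start on the left. You have one molecule, `N#CC[C:5]1=[CH:6][C@@H:8](c2ccccc2)[N:2]=[N:7][CH2:9]1`, with a six-membered ring of four carbons and two nitrogens. Walk round it once: C5, C6, C8, N2, N7, C9, and back to C5. The ring holds two double bonds, C6-C5 and N7-N2. C8 is drawn as a stereocentre. C8 and C9 are the two ring carbons bonded to nitrogen.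

And on the right? You have two separate molecules, the diene `C=C(/C=C/c1ccccc1)CC#N` and dinitrogen `N#N`.

Which bonds are gone? C8-N2 breaks and C9-N7 breaks, and the ring is open. Which bonds are new? No pair of atoms that is unbonded on the left is bonded on the right, and the change lies in the bonds that remain. C8-C6 rises to a double bond, C5-C9 rises to a double bond, and C6-C5 drops to a single bond. N7-N2 is drawn double on the left and triple on the right. What does the diene look like? Its four carbons form a chain, C9, C5, C6, C8, with C9 as its methylene end, and the double bond C8-C6 is drawn trans.

All energies are electronic energies in the gas phase; by reaction energy is meant the difference between the separate, relaxed molecules of the two sides; only the level of the energy changes: the geometries are those of B3LYP-D3(BJ)/def2-SVP. The reaction energy of this step is -42.8 kcal/mol at B3LYP/def2-SVP, -36.8 kcal/mol at B3LYP-D3(BJ)/def2-SVP: a shift of +6.0 kcal/mol. Over 345 counted steps of this class, the same change of level shifts the reaction energy by +3.9 kcal/mol in the median, by +3.3 kcal/mol to +5.6 kcal/mol in eight of ten; this step is among those counted and lies over that span. Given a further step of the class, add 3.9 kcal/mol to its reaction energy at B3LYP/def2-SVP to estimate the one at B3LYP-D3(BJ)/def2-SVP, allowing 1.7 kcal/mol, as far as that span reaches from the median; the margin tells how well the one level can stand in for the other in this class, not how accurate either is. Worked on this step, -42.8 kcal/mol plus 3.9 kcal/mol makes -38.9 kcal/mol; the calculation at B3LYP-D3(BJ)/def2-SVP has -36.8 kcal/mol; 2.1 kcal/mol apart, outside the margin.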